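`C[BH-:3](C)[O+:7]=[C:9](C)c1ccc(Cl)cc1`

You have two bonds to watch, H3-C9 and B3-H3: one has to be made and one has to be broken. Here is the step: `C[BH-:3](C)[O+:7]=[C:9](C)c1ccc(Cl)cc1>>C[B:3](C)[O:7][C@H:9](C)c1ccc(Cl)cc1`. As drawn, from left to right, this step is a hydride shift from boron to carbon in the Lewis adduct of a borane and a carbonyl compound. Which bond is which? H3-C9 forms and B3-H3 breaks, as H3 passes from B3 to C9. What sits at B3 in the reactant? It has four neighbours, namely two methyl groups, H3 and O7, and it is drawn with a formal negative charge. O7 carries a formal positive charge and has a double bond to C9. And what does C9 carry? It bears a methyl group and a phenyl ring with a chlorine atom in the para position, and with O7 that makes three neighbours. In the product, C9-O7 drops to a single bond. C9 now has four different neighbours, namely O7, the former H3, the methyl group and the ring, and it is a stereocentre, drawn as one configuration. B3 has three neighbours, the two methyl groups and O7, and the product is drawn with no formal charges.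

Nothing was optimised in a solvent model: the gas-phase geometries are kept, and the energy in such a model is computed on them as they are; the barriers told here are electronic energies, all at B3LYP-D3(BJ)/def2-SVP; barriers are heights above the reactant at its lowest located minimum. This step has a barrier of 13.0 kcal/mol in the gas phase and one of 15.0 kcal/mol in a conductor-like polarizable continuum model of acetonitrile, and the shift is +2.0 kcal/mol. With 257 steps of this class counted, this change of medium moves the barrier by +2.8 kcal/mol in the median; +2.0 kcal/mol to +3.4 kcal/mol covers eight of ten steps; this step, itself counted, lies at the lower edge of that span. For a further step that belongs to this class, the barrier in the gas phase plus 2.8 kcal/mol serves as the estimate of the one in the conductor-like model of acetonitrile, plus or minus 0.8 kcal/mol, the farthest that the span runs from its median; what the margin covers is the shift's spread among the counted steps, not a model's error. On the present step 13.0 kcal/mol plus 2.8 kcal/mol comes out at 15.8 kcal/mol; the calculation in the conductor-like model of acetonitrile gives 15.0 kcal/mol, and that leaves 0.8 kcal/mol, inside the margin; had nothing been added, 2.0 kcal/mol would lie between the two.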